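`[Pd+:6]<-1(<-[P:4](CCC[P:2]1(C)C)(C)C)[CH2:3][CH2:5]c1ncccc1C(=O)NS(=O)(=O)c1ccccc1`

Next to Pd6 sit P2 and P4, each bearing two methyl groups and joined by a carbon chain, and C3, the end of an alkyl chain that runs on to C5. C5 carries a pyridine ring, attached at the ring carbon beside the nitrogen, and the neighbouring ring carbon bears an amide whose nitrogen holds a phenylsulfonyl group. The step runs as follows: `[Pd+:6]<-1(<-[P:4](CCC[P:2]1(C)C)(C)C)[CH2:3][CH2:5]c1ncccc1C(=O)NS(=O)(=O)c1ccccc1>>[PdH+:6]<-1<-2(<-[CH2:3]=[CH:5]1c1c(cccn1)C(NS(=O)(c1ccccc1)=O)=O)<-[P:4](C)(CCC[P:2]2(C)C)C`

The step is the loss of a beta hydrogen from a cationic palladium alkyl to the metal. In the starting complex Pd6 carries bis(dimethylphosphino)propane. A neural network potential named OrbMol v2 yielded both geometries and energies. By the drawing, Pd6-H5 forms, and C5-H5 breaks; C5 joins Pd6 as part of the bound alkene. At the start H5 and C5 are held by Pd6 in an agostic contact that is not drawn. At the start C3 stands across Pd6 from P2, at the end the former H5 from P4, and no rearranged form was examined. The other steps of the cycle were not computed.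

The forecaster saw the structures, the kind of step and a remark on the starting form, and no number. It reasoned that the start already lay well along the path: with H5 resting on Pd6, C5-H5 was stretched, and the metal needed no vacant site and no major reorganisation, only a short slide of H5 onto Pd6 while C3 and C5 turned into side-on contact. It took the positive charge to make Pd6 strongly electrophilic, which favoured a strong agostic contact and a small barrier. It then weighed the chelating diphosphine, whose strong donors kept H5 opposite P4 and the carbon unit opposite P2, and judged that a new hydride facing a phosphorus donor was an unfavourable pairing that pushed the product somewhat uphill. The pyridyl ring on C5 partly offset this, it thought, by conjugating with the new double bond and by giving up C5-H5 more readily through its electron-poor character, though the amide-bearing neighbour twisted the ring, limited that conjugation and left the substituted alkene less tightly held. On balance it looked for a modest uphill step, with the saddle point only slightly above the product. An uphill step, it reasoned, called for a late, hydride-like saddle point, with Pd6-H5 nearly formed and C5-H5 well broken.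

What did the calculation find? OrbMol v2 approximates ωB97M-V/def2-TZVPD; a small network taught at this level on similar steps corrected its electronic energies. The complex is a singly charged cation, computed without a counterion. Electronic energies hold no zero-point energy, while a hydrogen moves in this step. Gas-phase electronic energy is meant, measured from the first minimum. On that scale the step has a barrier of 4.4 kcal/mol. The path was followed from one starting conformer. The step ends 1.5 kcal/mol above its start. The guess of 5.0 kcal/mol for the barrier turned out 0.6 kcal/mol too high. On the end minus the start the forecaster offered 4.0 kcal/mol, which is 2.5 kcal/mol too high. In one direction, forward or back, the barrier lies near the method's error.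

Where does the moving hydrogen stand? Pd6-H5 is 1.60 Å in the transition structure and 1.57 Å at the end, and the guess for Pd6-H5 at the saddle, 1.62 Å, ended up 0.02 Å too long. C5-H5 is 1.18 Å at the start and 1.68 Å at the saddle point, and for C5-H5 in the transition state the forecast came to 1.48 Å, 0.20 Å too short. The carbon framework comes next. Pd6-C5 is 2.35 Å at the start and 2.27 Å at the saddle point. Pd6-C3 is 2.03 Å at the start, 2.15 Å in the transition state and 2.29 Å at the end. At the transition state C3-C5 is 1.41 Å; it is 1.50 Å at the start and 1.36 Å at the end. What do the donors do meanwhile? Pd6-P4 stands at 2.32 Å at the transition state, against 2.25 Å at the start and 2.37 Å at the end. At the start Pd6-P2 is 2.36 Å, at the transition state 2.29 Å, at the end 2.25 Å. At the transition state the angle P2-Pd6-H5 is 86°, at the end 72°.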